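How high is the barrier of the step `C[C@:4]1(Oc2ccccc2)[CH2:2][O:1][C:7]1=O>>C[C:4](Oc1ccccc1)=[C:7]=O.[CH2:2]=[O:1]` at each level of theory at hand, and how far does each value lie from the value at the level of the geometry?

Two bonds have to break, C4-C2 and O1-C7, and no bond has to be made between atoms that start apart. Both belong to a ring of four atoms, which runs C4, C2, O1, C7 and back to C4. C4 carries a methyl group and a phenoxy group, and C7 carries the carbonyl oxygen. With the ring opened into two fragments, C4-C7 rises to a double bond and C2-O1 rises to a double bond. The reactant `C[C@:4]1(Oc2ccccc2)[CH2:2][O:1][C:7]1=O` thus leaves as `C[C:4](=[C:7]=O)Oc1ccccc1`, which holds C4 and C7, and `[CH2:2]=[O:1]`, which holds C2 and O1.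

As drawn, from left to right, this step is a [2+2] cycloreversion of a beta-lactone to a ketene and a carbonyl compound.

The saddle point and the minima on both sides were optimised at B3LYP-D3(BJ)/def2-SVP, and every other level here is a single point on those structures. Here the level is B3LYP-D3(BJ)/def2-SVP in the gas phase, energies are told in electronic energy and a barrier is measured from the reactant at its lowest located minimum, save where something else is named. What does the saddle point cost at the level of its own geometry, and what do the single points give for it?

The optimised saddle point stands at a barrier of 58.1 kcal/mol in electronic energy above the reactant at its lowest located minimum at B3LYP-D3(BJ)/def2-SVP in the gas phase. A first single point, with another functional on the basis set of the geometry, gives a barrier of 65.3 kcal/mol in electronic energy above the reactant at its lowest located minimum at PBE0-D3(BJ)/def2-SVP//B3LYP-D3(BJ)/def2-SVP in the gas phase. A second one, with that same functional on another basis set, gives a barrier of 62.2 kcal/mol in electronic energy above the reactant at its lowest located minimum at PBE0-D3(BJ)/def2-TZVP//B3LYP-D3(BJ)/def2-SVP in the gas phase. The third, with a further functional on the basis set of the geometry, gives a barrier of 68.4 kcal/mol in electronic energy above the reactant at its lowest located minimum at ωB97X-D/def2-SVP//B3LYP-D3(BJ)/def2-SVP in the gas phase.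

What separates the two sides of the step, with the two product molecules apart from each other? The level of the geometry gives a reaction energy that comes to 44.8 kcal/mol in electronic energy between the separate, relaxed molecules of the two sides at B3LYP-D3(BJ)/def2-SVP in the gas phase. The first single point yields a reaction energy that comes to 52.8 kcal/mol in electronic energy between the separate, relaxed molecules of the two sides at PBE0-D3(BJ)/def2-SVP//B3LYP-D3(BJ)/def2-SVP in the gas phase. The second yields a reaction energy that comes to 48.5 kcal/mol in electronic energy between the separate, relaxed molecules of the two sides at PBE0-D3(BJ)/def2-TZVP//B3LYP-D3(BJ)/def2-SVP in the gas phase. The third yields a reaction energy that comes to 50.1 kcal/mol in electronic energy between the separate, relaxed molecules of the two sides at ωB97X-D/def2-SVP//B3LYP-D3(BJ)/def2-SVP in the gas phase.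

Now the barriers once more, each set against the level of the geometry, in the same order of levels. For the first single point, in electronic energy in the gas phase, the change from B3LYP-D3(BJ)/def2-SVP to PBE0-D3(BJ)/def2-SVP//B3LYP-D3(BJ)/def2-SVP raises the barrier, counted from the reactant at its lowest located minimum, by 7.2 kcal/mol. For the second, in electronic energy in the gas phase, the change from B3LYP-D3(BJ)/def2-SVP to PBE0-D3(BJ)/def2-TZVP//B3LYP-D3(BJ)/def2-SVP raises the barrier, counted from the reactant at its lowest located minimum, by 4.1 kcal/mol. For the third, in electronic energy in the gas phase, the change from B3LYP-D3(BJ)/def2-SVP to ωB97X-D/def2-SVP//B3LYP-D3(BJ)/def2-SVP raises the barrier, counted from the reactant at its lowest located minimum, by 10.3 kcal/mol.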